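`CC(=O)OC[CH2:9][C:3](=[O:5])[N-:7][N+:4](C)(C)C`

The bonds C9-N7, C9-C3 and N7-N4 are the ones to be made and broken in `CC(=O)OC[CH2:9][C:3](=[O:5])[N-:7][N+:4](C)(C)C>>CC(=O)OC[CH2:9][N:7]=[C:3]=[O:5].C[N:4](C)C`. The step drawn here, read from left to right, is a Curtius-type rearrangement of an N-acyl aminimide, the carbon group passing from the acyl carbon to nitrogen as the tertiary amine leaves. The reactant `CC(=O)OC[CH2:9][C:3](=[O:5])[N-:7][N+:4](C)(C)C` is a neutral molecule that carries two formal charges on adjacent atoms: N7 bears the negative charge and N4 the positive one. N4 holds three methyl groups and N7, and N7 is also bonded to the acyl carbon C3. C3 carries O5 through a double bond and, as its third neighbour, the methylene carbon C9. C9 is one end of a two-carbon chain, and the other carbon of that chain bears the oxygen of an acetate ester. In the step, C9-C3 breaks, N7-N4 breaks, C9-N7 forms, and C3-N7 rises to a double bond. Two molecules result. The isocyanate `CC(=O)OC[CH2:9][N:7]=[C:3]=[O:5]` has N7 bonded to C9 and doubly bonded to C3, and C3 now has N7 and O5 as its only neighbours. The second product, trimethylamine `C[N:4](C)C`, is the neutral amine in which N4 bears the three methyl groups. One level throughout, B3LYP-D3(BJ)/def2-SVP, gas phase, geometries and harmonic frequencies included; in this class one molecule passes through the saddle point; each barrier is taken from the reactant at its lowest located minimum. To the electronic barrier is added the change in zero-point energy, the energy that a molecule's vibrations keep even at absolute zero. A correction of -4.3 kcal/mol leads from this step's barrier of 35.8 kcal/mol in electronic energy to 31.5 kcal/mol with zero-point energy. Over 33 counted steps of the class: a median correction of -4.0 kcal/mol, -4.2 kcal/mol to -3.9 kcal/mol for four in five; this step's correction lies under that range. To estimate a further step of this class, take 4.0 kcal/mol off its electronic barrier and expect to be within 0.2 kcal/mol, as for at least four in five counted steps. Applied here the rule yields 31.8 kcal/mol, the calculation 31.5 kcal/mol; that leaves 0.3 kcal/mol, which is outside the margin.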